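How does the diene `Cl[C:4]1=[CH:2]C[CH:3]=[CH:5]1` add across the carbon-sulfur double bond of the thione `C[C:1](c1ncco1)=[S:9]`, and what, in the calculation, sets the rival paths apart?

Two bonds have to be made, and none is drawn as broken outright. The diene ends at C2 and C3, the thione offers C1 and S9, and two pairings are open: C2-C1 forms with C3-S9, or C3-C1 forms with C2-S9. Whichever pairing the atoms take, C1-S9 drops to a single bond, C2-C4 drops to a single bond, C5-C3 drops to a single bond and C4-C5 rises to a double bond. The chlorine stays on C4, and the methylene carbon between C2 and C3 stays in place as a bridge. C1 keeps its methyl group and its oxazole ring and becomes a stereocentre. At the transition state the reacting atoms form a ring of six atoms.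

Each pairing comes under two names. The pairing with C2-C1 is drawn in full as `Cl[C:4]1=[CH:2]C[CH:3]=[CH:5]1.C[C:1](c1ncco1)=[S:9]>>C[C@@:1]1(c2ncco2)[C@H:2]2C[C@H:3]([CH:5]=[C:4]2Cl)[S:9]1`; this is the endo sulfur opposite inner substituent path, and the exo sulfur opposite inner substituent path leads to `C[C@@:1]1(c2ncco2)[S:9][C@H:3]2[CH:5]=[C:4](Cl)[C@@H:2]1C2`. The pairing with C3-C1 gives `C[C@]1(c2ncco2)S[C@H]2C[C@@H]1C=C2Cl` on the exo sulfur near inner substituent path and `C[C@@]1(c2ncco2)S[C@H]2C[C@@H]1C=C2Cl` on the endo sulfur near inner substituent path. That makes four transition states from the same pair of molecules, and three questions stay open. How far have the new bonds come at each one? What barrier does each path show? What distinguishes the four saddle points?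

Take the bonds. Bond orders are Wiberg bond orders in the IAO basis and charges are IAO charges, at B3LYP-D3(BJ)/def2-SVP. In the reaction drawn above, C2-C1 has made 36% of its change in bond order at the transition state of the endo sulfur opposite inner substituent path, and C3-S9 has made 41% of its change in bond order. In the other pairing, under its exo name, C3-C1 has made 29% of its change in bond order at the transition state of the exo sulfur near inner substituent path, and C2-S9 has made 46% of its change in bond order. Back in the drawn pairing, under its exo name, C2-C1 has made 34% of its change in bond order at the transition state of the exo sulfur opposite inner substituent path, and C3-S9 has made 43% of its change in bond order. Under the endo name of the other pairing, C3-C1 has made 31% of its change in bond order at the transition state of the endo sulfur near inner substituent path, and C2-S9 has made 46% of its change in bond order.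

Now the heights of these four saddle points. Unless something else is named, an energy here is an electronic energy at ωB97M-V/def2-TZVP on geometries from B3LYP-D3(BJ)/def2-SVP in the gas phase and a barrier is counted from the separated molecules. The reaction drawn above has a barrier of 6.2 kcal/mol in electronic energy above the separated molecules at ωB97M-V/def2-TZVP//B3LYP-D3(BJ)/def2-SVP in the gas phase on the endo sulfur opposite inner substituent path. The other pairing, under its exo name, comes to a barrier of 7.3 kcal/mol in electronic energy above the separated molecules at ωB97M-V/def2-TZVP//B3LYP-D3(BJ)/def2-SVP in the gas phase on the exo sulfur near inner substituent path. The drawn pairing, under its exo name, shows a barrier of 6.9 kcal/mol in electronic energy above the separated molecules at ωB97M-V/def2-TZVP//B3LYP-D3(BJ)/def2-SVP in the gas phase on the exo sulfur opposite inner substituent path. The other pairing, under its endo name, has a barrier of 6.3 kcal/mol in electronic energy above the separated molecules at ωB97M-V/def2-TZVP//B3LYP-D3(BJ)/def2-SVP in the gas phase on the endo sulfur near inner substituent path.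

Can the two endo names be told apart? The barrier in electronic energy above the separated molecules at ωB97M-V/def2-TZVP//B3LYP-D3(BJ)/def2-SVP in the gas phase of the endo sulfur near inner substituent path and that of the endo sulfur opposite inner substituent path lie 0.1 kcal/mol apart, which counts as about the same, and the endo sulfur opposite inner substituent path and the endo sulfur near inner substituent path lie too close to name a winner. Within the pairing drawn above, the barrier in electronic energy above the separated molecules at ωB97M-V/def2-TZVP//B3LYP-D3(BJ)/def2-SVP in the gas phase on the endo sulfur opposite inner substituent path, 6.2 kcal/mol, and that on the exo sulfur opposite inner substituent path, 6.9 kcal/mol, are about the same. Within the other pairing, the barrier in electronic energy above the separated molecules at ωB97M-V/def2-TZVP//B3LYP-D3(BJ)/def2-SVP in the gas phase on the endo sulfur near inner substituent path, 6.3 kcal/mol, and that on the exo sulfur near inner substituent path, 7.3 kcal/mol, are about the same. Across the two pairings, from the endo sulfur opposite inner substituent path to the exo sulfur near inner substituent path the barrier in electronic energy above the separated molecules at ωB97M-V/def2-TZVP//B3LYP-D3(BJ)/def2-SVP in the gas phase goes up by 1.1 kcal/mol, from 6.2 kcal/mol to 7.3 kcal/mol. The series as a whole shows a range of 1.1 kcal/mol between the lowest and the highest value of the barrier in electronic energy above the separated molecules at ωB97M-V/def2-TZVP//B3LYP-D3(BJ)/def2-SVP in the gas phase in the series.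

What distinguishes the saddle points themselves? On their place along the path, the transition state is early in all four paths. How do the two new bonds stand to each other within one saddle point? C3-S9 and C2-C1 are about equally far along at the transition state of the endo sulfur opposite inner substituent path, whereas C2-S9 is further along than C3-C1 at the transition state of the exo sulfur near inner substituent path. What charge does the sulfur carry at this point? In rising order of the charge on S9 at the transition state: the endo sulfur opposite inner substituent path, -0.07 e; the exo sulfur opposite inner substituent path, -0.04 e, and the endo sulfur near inner substituent path, -0.03 e, about the same; the exo sulfur near inner substituent path, 0.00 e. And its partner atom? The calculation has a charge of -0.10 e on C1 at the transition state of the endo sulfur opposite inner substituent path and a charge of -0.13 e on C1 at the transition state of the exo sulfur near inner substituent path.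

What remains is the energy of the finished rings. In rising order of the reaction energy in electronic energy between the separate, relaxed molecules of the two sides at ωB97M-V/def2-TZVP//B3LYP-D3(BJ)/def2-SVP in the gas phase: the exo sulfur opposite inner substituent path, -30.2 kcal/mol, and the exo sulfur near inner substituent path, -30.0 kcal/mol, about the same; the endo sulfur near inner substituent path, -28.9 kcal/mol, and the endo sulfur opposite inner substituent path, -28.4 kcal/mol, about the same.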